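Which bonds have to change in `COc1cccc(C[CH2:6][C:3](=O)[CH:7]=[N+:5]=[N-:1])c1>>COc1cccc(C[CH2:6][CH:7]=[C:3]=O)c1.[N:5]#[N:1]`? C6-C3 breaks, C7-N5 breaks and C6-C7 forms. The methylene carbon C6 thus leaves the carbonyl carbon C3 and ends up on C7, the carbon that carries the diazo group in the reactant. C3-C7 rises to a double bond, N5-N1 rises to a triple bond, and N5 and N1 depart as a nitrogen molecule.

The step drawn here, read from left to right, is a Wolff rearrangement.

Where do the structures of this path come from? The saddle point and the minima on both sides were optimised at B3LYP-D3(BJ)/def2-SVP, and each further level here is a single point on those geometries.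

How high is the barrier at the level of the geometries, and what does the whole step release? For the energies that come, unless something else is named, an energy here is an electronic energy at B3LYP-D3(BJ)/def2-SVP in the gas phase, and a barrier is counted from the reactant at its lowest located minimum. Passage over the saddle point costs a barrier in electronic energy above the reactant at its lowest located minimum at B3LYP-D3(BJ)/def2-SVP in the gas phase that comes to 43.2 kcal/mol. For the whole step, the calculation finds a reaction energy in electronic energy between the separate, relaxed molecules of the two sides at B3LYP-D3(BJ)/def2-SVP in the gas phase that comes to -20.4 kcal/mol.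

What does M06-2X/6-31G(d) make of the same structures? Its single points yield a barrier in electronic energy above the reactant at its lowest located minimum at M06-2X/6-31G(d)//B3LYP-D3(BJ)/def2-SVP in the gas phase that comes to 39.4 kcal/mol. The two sides are separated by a reaction energy in electronic energy between the separate, relaxed molecules of the two sides at M06-2X/6-31G(d)//B3LYP-D3(BJ)/def2-SVP in the gas phase that comes to -26.5 kcal/mol. In electronic energy in the gas phase, the change from B3LYP-D3(BJ)/def2-SVP to M06-2X/6-31G(d)//B3LYP-D3(BJ)/def2-SVP lowers the barrier, counted from the reactant at its lowest located minimum, by 3.9 kcal/mol.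

What happens when that functional stays and the basis set changes, as in M06-2X/def2-TZVP? The saddle point now stands at a barrier in electronic energy above the reactant at its lowest located minimum at M06-2X/def2-TZVP//B3LYP-D3(BJ)/def2-SVP in the gas phase that comes to 36.6 kcal/mol. The step as a whole comes with a reaction energy in electronic energy between the separate, relaxed molecules of the two sides at M06-2X/def2-TZVP//B3LYP-D3(BJ)/def2-SVP in the gas phase that comes to -30.0 kcal/mol. In electronic energy in the gas phase, the change from B3LYP-D3(BJ)/def2-SVP to M06-2X/def2-TZVP//B3LYP-D3(BJ)/def2-SVP lowers the barrier, counted from the reactant at its lowest located minimum, by 6.6 kcal/mol.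

And with another functional on that basis set, ωB97M-V/def2-TZVP? Here the single points yield a barrier in electronic energy above the reactant at its lowest located minimum at ωB97M-V/def2-TZVP//B3LYP-D3(BJ)/def2-SVP in the gas phase that comes to 32.7 kcal/mol. For the two sides, the calculation has a reaction energy in electronic energy between the separate, relaxed molecules of the two sides at ωB97M-V/def2-TZVP//B3LYP-D3(BJ)/def2-SVP in the gas phase that comes to -31.1 kcal/mol. In electronic energy in the gas phase, the change from B3LYP-D3(BJ)/def2-SVP to ωB97M-V/def2-TZVP//B3LYP-D3(BJ)/def2-SVP lowers the barrier, counted from the reactant at its lowest located minimum, by 10.6 kcal/mol.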